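`CS[C:6](=[S:7])[O:5][CH2:9][CH2:2]c1cccc(Cl)c1>>CS[C:6]([SH:7])=[O:5].Clc1cccc([CH:2]=[CH2:9])c1`

`CS[C:6](=[S:7])[O:5][CH2:9][CH2:2]CC#N>>CS[C:6]([SH:7])=[O:5].N#CC[CH:2]=[CH2:9]`

One class holds both reactions shown: taken from left to right as drawn, either one is a Chugaev elimination.

The single change between the two structures is the group on C2: a 3-chlorophenyl ring in the 3-chlorophenyl member, a cyanomethyl group in the cyanomethyl member. On the left-hand side of each reaction stands one molecule, in which C6 carries a double bond to S7 and a single bond to O5, O5 is bonded to C9, C9 to C2, and C2 holds H2. On the right-hand side stand two molecules. One, the same in both reactions, has O5 double-bonded to C6 and the former H2 on S7. The other is an alkene with C2 and C9 as its double-bonded carbons. In both reactions H2-S7 forms, H2-C2 breaks and C9-O5 breaks. C2-C9 rises to a double bond, O5-C6 rises to a double bond and C6-S7 drops to a single bond. The changed group sits on C2 on both sides, and C2 is an atom whose bonds change. In the 3-chlorophenyl member a ring carbon is bonded to C2, and the chlorine stands further off on that ring. In the cyanomethyl member a methylene carbon is bonded to C2, and the cyano group stands further off, on that methylene carbon.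

A difference of 1.0 kcal/mol or less is too close to call; above that, the lower reaction energy is the more negative or less positive one; the structures of reactants and products were optimised once, in the gas phase, and both media use them; for both members the reaction energy is taken between the separate, relaxed molecules of the two sides, right-hand side less left-hand side; neither the kind of energy nor the level changes: each number is an electronic reaction energy at B3LYP-D3(BJ)/def2-SVP. In the gas phase the reaction energy of the 3-chlorophenyl member is 13.0 kcal/mol and that of the cyanomethyl member 16.0 kcal/mol; the difference comes to 3.0 kcal/mol, and the lower value belongs to the 3-chlorophenyl member. For the reaction energy in a conductor-like polarizable continuum model of acetonitrile the calculation returns 12.6 kcal/mol for the 3-chlorophenyl member and 15.6 kcal/mol for the cyanomethyl member, so that the 3-chlorophenyl member lies 3.0 kcal/mol lower. The difference, the cyanomethyl member's reaction energy less the 3-chlorophenyl member's, is what a formal exchange would cost or give: the cyanomethyl member's reaction forwards together with the 3-chlorophenyl member's backwards. Between the gas phase and the conductor-like model of acetonitrile the shifts in reaction energy are -0.4 kcal/mol for the 3-chlorophenyl member, -0.4 kcal/mol for the cyanomethyl member: the difference stays at +3.0 kcal/mol, the same to the tenth. From 141 reactions of this class 124 pairs were formed and counted: 0.6 kcal/mol is the median size of a difference's change, 1.2 kcal/mol that of a reaction energy's shift; in eight pairs out of ten the change is 1.2 kcal/mol or less; a lower member can be named in the gas phase in 96 pairs: in the conductor-like model of acetonitrile the same member is lower in 84, the other in none, and the call is too close in 12; this pair is one of the pairs counted for the class. If a further pair from the class is to be judged, carry the difference in the gas phase over unchanged; eight times out of ten the difference in the conductor-like model of acetonitrile lies within 1.2 kcal/mol of that; in 84 of the 96 ranked pairs the lower member stays the same; single reaction energies are shifted at least twice as much, 1.2 kcal/mol against 0.6 kcal/mol in the median; the counts compare one setting with the other and give no verdict on the continuum model. In this pair the difference is the same to the tenth at both settings, within the rule's 1.2 kcal/mol; the 3-chlorophenyl member stays the lower member, in the gas phase and in the conductor-like model of acetonitrile.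

How often such an estimate holds was counted on some computed cases of the class; for further cases it may hold less often.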